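`COC[C@:1]1([Cl:6])[N:9]=[N:3]1>>COC[C:1][Cl:6].[N:9]#[N:3]`

`COC(=O)OC[C@@:1]1([Cl:6])[N:9]=[N:3]1>>COC(=O)OC[C:1][Cl:6].[N:9]#[N:3]`

Read from left to right, both reactions drawn here are of one class: each is a loss of dinitrogen from a diazirine to a carbene.

The methoxy member and the methoxycarbonyloxy member share their reacting core. Each reactant holds a three-membered ring of one carbon and two nitrogen atoms, with a double bond between the two nitrogens. The ring carbon is C1 and the nitrogens are N9 and N3. Outside the ring, C1 carries the chlorine Cl6 and a methylene carbon. In both reactions C1-N9 and C1-N3 break in the same step, and as drawn no new bond forms between separate atoms. N9-N3, drawn double in the ring, is drawn triple in the departing molecule. Cl6 stays on C1.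

The one change lies on the methylene carbon. In the methoxy member that carbon bears a methoxy group. In the methoxycarbonyloxy member it bears a methoxycarbonyloxy group, an oxygen joined to a carbonyl carbon that also carries a methoxy group. Both groups are attached through oxygen and stand further off from the reacting atoms, with the methylene carbon between them and C1. Each reaction gives dinitrogen, built from N9 and N3, and a carbene whose C1 is bonded to Cl6 and to the methylene carbon, which still bears the group of its member.

No structure is optimised anew for the other kind of energy: geometries and harmonic frequencies are those of B3LYP-D3(BJ)/def2-SVP; a barrier means, for both members, the height above the reactant at its lowest located minimum; which barrier is the lower is said only for gaps over 1.0 kcal/mol; the numbers compared are barriers at B3LYP-D3(BJ)/def2-SVP in the gas phase; to get the zero-point-corrected energy, the harmonic vibrations' zero-point energy is added to the electronic energy.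

For the methoxy member the barrier in electronic energy is 33.3 kcal/mol, for the methoxycarbonyloxy member it is 32.0 kcal/mol; between the two lies a gap of 1.3 kcal/mol, the methoxycarbonyloxy member being the lower.

In the zero-point-corrected energy one finds a barrier of 31.1 kcal/mol for the methoxy member and of 29.6 kcal/mol for the methoxycarbonyloxy member, a gap of 1.5 kcal/mol with the methoxycarbonyloxy member as the lower.

The methoxy member's barrier moves by -2.2 kcal/mol from electronic energy to the zero-point-corrected energy, the methoxycarbonyloxy member's by -2.4 kcal/mol; the gap between the two, counted as the methoxycarbonyloxy member's barrier less the methoxy member's, changes from -1.3 kcal/mol to -1.5 kcal/mol, by 0.2 kcal/mol.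

For the 102 pairs counted in this class, which 78 reactions make up, the same change of the kind of energy moves a barrier by 2.3 kcal/mol in the median and a pair's gap by 0.1 kcal/mol, sizes without sign; eight of ten gaps move by 0.2 kcal/mol or less; counted over the 60 pairs whose gap is called in electronic energy: the same order in the zero-point-corrected energy in 58, the other order in none, too close to call in 2; this pair is one of those counted.

Should a further pair of this class come up, the gap in the zero-point-corrected energy is estimated as the gap in electronic energy, plus or minus 0.2 kcal/mol in eight cases of ten; a single barrier is another matter: its median move, 2.3 kcal/mol, is at least twice the gap's, 0.1 kcal/mol; how true the harmonic treatment is lies outside these numbers.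

This pair's gap moves by 0.2 kcal/mol, within the allowance of 0.2 kcal/mol; the methoxycarbonyloxy member has the lower barrier in electronic energy and in the zero-point-corrected energy alike: the order holds.

How often such an estimate holds was counted on some computed cases of the class; for further cases it may hold less often.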